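The forecaster saw the structures, the bonds that change, the level, the medium and what was asked. It saw no number of the calculation. I take the same seat and begin with the drawing: `CC(C)[C@@:2]1(F)[CH:8]=[CH:7][C:4]1=O>>CC(C)/[C:2](F)=[CH:8]/[CH:7]=[C:4]=O`.

I read the left side. The ring has four atoms. Going round it, I meet C2, C8, C7 and C4. C2 is saturated and carries fluorine and an isopropyl group. C4 is the carbonyl carbon. C7 and C8 share the ring double bond, and each carries one hydrogen. Now the right side. The ring is gone. An open chain runs from C2 through C8 and C7 to C4. The oxygen stays on C4, and fluorine and the isopropyl group stay on C2. I fix the bookkeeping before I go on. C4-C2 breaks. C8-C2 rises to a double bond. C4-C7 rises to a double bond. C7-C8 drops to a single bond. One bond breaks, and none forms.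

As drawn, from left to right, this step is an electrocyclic ring opening of a cyclobutenone to a vinylketene.

Now the forecaster's route. The forecaster reasoned that the motion would be conrotatory. It reasoned that the two groups on C2 would turn in opposite senses. The forecaster inferred from the drawn product that the isopropyl group would turn outward and the fluorine inward. An inward fluorine was thought to be unfavourable, because its filled lone pairs would be pushed toward the breaking bond. The forecaster concluded that the barrier should sit somewhat above that of the unsubstituted cyclobutenone. The forecaster judged that the opening would not be strongly exothermic, so the transition state should stand roughly midway along the path. For C4-C2 the forecaster expected a stretch well beyond a normal single bond, and it expected a distance short of the nonbonded separation of the open chain. It concluded with a figure for the barrier, a figure for the breaking bond and a central transition state.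

Now I turn to the calculation. My first question is the breaking bond. How far does C4-C2 stretch? The optimised structures give a C4-C2 distance of 1.58 Å at the reactant end of the path and a C4-C2 distance of 2.11 Å at the transition state. The forecast of 2.15 Å for C4-C2 is 0.04 Å longer than the calculated value and counts as a hit.

Next I ask how far each bond has moved. By bond order is meant the Wiberg bond order in the IAO basis, by charge the IAO charge, at B3LYP-D3(BJ)/def2-SVP. The bond that breaks carries a bond order of 0.40 for C4-C2 at the transition state. The other three carry a bond order of 1.35 for C4-C7, a bond order of 1.31 for C8-C2 and a bond order of 1.42 for C7-C8. C4-C2 has covered 59% of the way to its product bond order. The blind forecast that the transition state would be central holds: this is a central transition state.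

I check the two carbons of the breaking bond. C4 carries a charge of 0.35 e on C4 at the reactant end of the path and a charge of 0.38 e on C4 at the transition state. C2 carries a charge of 0.26 e on C2 at the reactant end of the path and a charge of 0.22 e on C2 at the transition state.

How many stages does the path have? The path runs in one stage.

Energies come next. Barriers are counted from the minimum at the reactant end of the path; unless something else is named they are given in electronic energy, in the gas phase, at ωB97M-V/def2-TZVP//B3LYP-D3(BJ)/def2-SVP. I take the two ends of the path. The calculation arrives at a reaction energy of -4.7 kcal/mol in electronic energy between the minima at the two ends of the path at ωB97M-V/def2-TZVP//B3LYP-D3(BJ)/def2-SVP in the gas phase.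

Does a medium move the climb? I go through them one at a time. Going from the gas phase to a conductor-like polarizable continuum model of acetonitrile at B3LYP-D3(BJ)/def2-SVP, in electronic energy, raises the barrier, counted from the reactant at its lowest located minimum, by 1.2 kcal/mol. With the second model of that solvent, going from the gas phase to the SMD (solvation model based on density) continuum model of acetonitrile at B3LYP-D3(BJ)/def2-SVP, in electronic energy, raises the barrier, counted from the reactant at its lowest located minimum, by 1.5 kcal/mol. Now the other solvent. Going from the gas phase to a conductor-like polarizable continuum model of toluene at B3LYP-D3(BJ)/def2-SVP, in electronic energy, moves the barrier, counted from the reactant at its lowest located minimum, by 0.7 kcal/mol, which counts as about the same. With its second model, going from the gas phase to the SMD (solvation model based on density) continuum model of toluene at B3LYP-D3(BJ)/def2-SVP, in electronic energy, moves the barrier, counted from the reactant at its lowest located minimum, by 0.9 kcal/mol, which counts as about the same.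

One question remains: how high is the climb? On the geometries optimised at B3LYP-D3(BJ)/def2-SVP, the saddle point's and those of the minima on both sides, the barrier in electronic energy above the minimum at the reactant end of the path in the gas phase comes to 33.9 kcal/mol at B3LYP-D3(BJ)/def2-SVP, 32.7 kcal/mol at B3LYP-D3(BJ)/def2-TZVP, 36.5 kcal/mol at M06-2X/def2-TZVP, 38.5 kcal/mol at ωB97X-D/6-311+G(d,p) and 37.6 kcal/mol at ωB97M-V/def2-TZVP. The blind forecast of 32.0 kcal/mol for the barrier in electronic energy above the minimum at the reactant end of the path at ωB97M-V/def2-TZVP//B3LYP-D3(BJ)/def2-SVP in the gas phase lies 5.6 kcal/mol under the calculated value.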